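`C/[N+:5]([O-:7])=[CH:1]/C1CC1.O=C1OC[CH:3]=[CH:8]1`

A cyclopropyl group and a hydrogen sit on C1, and a methyl group sits on N5, in the nitrone of the reaction `C/[N+:5]([O-:7])=[CH:1]/C1CC1.O=C1OC[CH:3]=[CH:8]1>>C[N:5]1[O:7][C@@H:3]2COC(=O)[C@@H:8]2[C@H:1]1C1CC1`. As drawn, from left to right, this step is a 1,3-dipolar cycloaddition of a nitrone to an alkene. In the nitrone, N5 carries the formal positive charge, O7 carries the formal negative charge, and C1-N5 is drawn as a double bond. The alkene C8-C3 lies in a five-membered unsaturated lactone. C8 is bonded to the carbonyl carbon of the lactone, and C3 to the ring methylene group, whose other neighbour is the ring oxygen; each alkene carbon carries one hydrogen. C1-C8 and O7-C3 form, while C1-N5 and C8-C3 each drop to a single bond. The product contains a five-membered ring of N5, O7, C3, C8 and C1, fused to the lactone at C8-C3, with stereocentres at C1, C3 and C8. The transition state is endo: the rest of the alkene's ring, the ring that holds C8 and C3, points to the side of N5. As its zero a barrier has the separated molecules; the barriers told here are electronic energies, all at B3LYP-D3(BJ)/def2-SVP; the geometries are those optimised in the gas phase, and a solvent model enters by single-point energies on them. The barrier of this step is 8.9 kcal/mol in a conductor-like polarizable continuum model of acetonitrile, 8.7 kcal/mol in the SMD (solvation model based on density) continuum model of acetonitrile: a change of -0.2 kcal/mol. With 513 steps of this class counted, the shifts centre on a median of -0.6 kcal/mol, with eight of ten inside -1.0 kcal/mol to -0.1 kcal/mol; this step belongs to those counted and lies within that span. Turning to a further step of this class, to get the barrier in the SMD model of acetonitrile, take 0.6 kcal/mol off the one in the conductor-like model of acetonitrile, the margin being 0.5 kcal/mol, the span's greatest distance from the median; that margin is on the change of model alone; with 0.5 kcal/mol of margin on 0.6 kcal/mol, eight cases of ten share the sign of the shift, while its size runs from -1.0 kcal/mol to -0.1 kcal/mol. Carried out on this step, the rule gives 8.9 kcal/mol less 0.6 kcal/mol, that is 8.3 kcal/mol, while the SMD model of acetonitrile gives 8.7 kcal/mol; the two lie 0.4 kcal/mol apart, inside the margin; without the 0.6 kcal/mol of the rule the gap is 0.2 kcal/mol, the smaller of the two: here the 0.6 kcal/mol takes the estimate further off.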